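Notes to self, straight from the drawing. In `FC(F)(F)[C:4](=[O:2])[N-:5][N+:7]#[C:1]c1ccccc1` a phenyl group sits on C1 and a trifluoromethyl group sits on C4, the carbon that also holds the carbonyl oxygen O2. Across the arrow stands `FC(F)(F)[c:4]1[o:2][c:1](-c2ccccc2)[n:7][n:5]1`. The step drawn here, read from left to right, is a ring closure of an N-acyl nitrile imine to a 1,3,4-oxadiazole.

The left-hand molecule is an open chain, running from the carbonyl carbon C4 through N5 and N7 to C1. It has a formal minus charge on N5 and a formal plus charge on N7. O2 is bound to C4 alone at one end of the chain, and C1 stands at the other end, with no bond between O2 and C1 on this side. The right-hand molecule is a five-membered ring of two carbons, two nitrogens and one oxygen, and it carries no formal charge. Now the bond changes, as drawn. The one new bond is C1-O2, and it closes the ring, leaving O2 bridging C1 and C4. No bond is gone outright on the right-hand side. C4-O2, a double bond on the left, drops to a single bond. N5-C4, a single bond on the left, rises to a double bond. C1-N7 is drawn as a triple bond on the left and as a double bond on the right.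

The class is one in which one molecule becomes another; energies, geometries and harmonic frequencies alike come from B3LYP-D3(BJ)/def2-SVP, gas phase; a reaction energy here is the product side's energy less the reactant side's, taken between the reactant and the product, each at its lowest located minimum; 298.15 K, every species an ideal gas at 1 atm. The correction of this step is +3.9 kcal/mol: its reaction energy is -28.5 kcal/mol in electronic energy and -24.6 kcal/mol in free energy. Zero-point energy and thermal enthalpy give +0.7 kcal/mol of the correction, the entropy term +3.2 kcal/mol. For the 14,077 computed steps of whatever class in which one molecule becomes another, the largest with 26 non-hydrogen atoms, the middle one of the corrections is 0.0 kcal/mol; four in five stay between -1.7 kcal/mol and +2.8 kcal/mol; for a step whose class is not counted, that gives: the electronic reaction energy as it stands, margin 2.8 kcal/mol. Within the class, over 134 counted steps, the correction has its median at +3.7 kcal/mol; +3.3 kcal/mol to +4.4 kcal/mol holds four of five; this step's own correction lies inside that range. To estimate the reaction energy in free energy of a further step of this class, add 3.7 kcal/mol to its electronic reaction energy and allow 0.7 kcal/mol, that range's farthest reach from its median; it is the correction's spread that the margin measures: how accurate the reaction energy is at this level is another matter. Here the rule by the count of molecules leaves -28.5 kcal/mol as it stands, and the calculation gives -24.6 kcal/mol: a gap of 3.9 kcal/mol, outside that rule's margin of 2.8 kcal/mol. With the class known, -28.5 kcal/mol plus 3.7 kcal/mol comes to -24.8 kcal/mol, which leaves 0.2 kcal/mol to the computed -24.6 kcal/mol, inside the class's margin of 0.7 kcal/mol; of the two the class's rule lands nearer. On the same geometries the more reliable ωB97M-V/def2-TZVP gives this step an electronic reaction energy of -37.0 kcal/mol.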